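Student: What does this doubly chlorinated cation do when its two chain ends join, and how far does the barrier of that step depend on the kind of calculation?

Tutor: Start with what sits on and next to the reacting atoms in the reaction as drawn, `Cl[C:7]([CH+][C:6](Cl)=[CH2:9])=[CH2:4]>>Cl[C+:7]1C=[C:6](Cl)[CH2:9][CH2:4]1`. C4 and C9 are methylene ends, each with two hydrogens and no other group. Next to C4 stands C7, which bears a chlorine, and next to C9 stands C6, which bears the other chlorine. The step drawn here, read from left to right, is a 4 pi electrocyclic ring closure of a pentadienyl cation.

Now read the reactant along its chain of five carbons. C4 is double-bonded to C7, C7 is joined to a middle carbon with one hydrogen, that middle carbon is joined to C6, and C6 is double-bonded to C9. The formal positive charge is drawn on the middle carbon, between the two chlorine-bearing carbons, and the two halves of the chain are drawn alike. Along this chain, C4 and C9 stand four bonds apart.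

One bond forms: C4-C9, which joins the two methylene ends, so a ring closes. C4-C7 drops to a single bond, and C6-C9 drops to a single bond. No bond breaks, and every hydrogen and chlorine stays on the carbon that bears it in the reactant.

The product has a new five-membered carbon ring. In it, C7 bears its chlorine and the formal positive charge, C6 bears its chlorine and a double bond to the middle carbon, and C4 and C9 are neighbouring ring methylene groups.

On geometries from B3LYP-D3(BJ)/def2-SVP throughout: electronic energies in the gas phase, with barriers from the reactant at its lowest located minimum. From B3LYP-D3(BJ)/def2-SVP to B3LYP-D3(BJ)/def2-TZVP this step's barrier goes from 6.4 kcal/mol to 5.7 kcal/mol: by -0.7 kcal/mol. Over 188 steps of the class, computed alike, that change has a median of 0.0 kcal/mol; its middle eight tenths run from -0.8 kcal/mol to +0.4 kcal/mol: this step lies inside that span. The class's median move, 0.0 kcal/mol, is small: what counts on a next step of this class computed alike is the allowance: the barrier at B3LYP-D3(BJ)/def2-SVP with the median added came within 0.8 kcal/mol of the barrier at B3LYP-D3(BJ)/def2-TZVP in eight of ten or more of these steps. For this step the sum is 6.4 kcal/mol and the barrier at B3LYP-D3(BJ)/def2-TZVP 5.7 kcal/mol: 0.7 kcal/mol apart, within the allowance; with nothing added the two barriers lie 0.7 kcal/mol apart; this step is itself among the 188 steps counted.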